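Which bonds have to be made and broken, by their atom labels, in `N#CC#[C:9][C:7](=[O:6])[NH2:3]>>N#CC#[C:9][O+:6]=[C-:7][NH2:3]`? The steps of one class all share one pattern of changing bonds between the same elements; in this step a carbon-oxygen bond forms and a carbon-carbon bond breaks; the members are steps that start from one molecule, taken from two public data sets and computed anew. The sorting looks at the changing bonds and at which of them share an atom, at nothing beyond in the molecule; the members hold up to 9 non-hydrogen atoms.

What is the reactant? It is a primary amide, drawn as one open chain with no formal charge on any atom. C7 is the carbonyl carbon, and it has three neighbours: O6 through a double bond, the amino nitrogen N3 through a single bond, and C9 through a single bond. N3 carries two hydrogens. C9 is one end of a carbon-carbon triple bond, and the other end of that triple bond bears a cyano group.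

Which atoms exchange partners? C7-C9 breaks and O6-C9 forms in the same step, and the cyanoethynyl group passes from carbon to oxygen. At the saddle point the reacting atoms O6, C7 and C9 form a ring of three, and N3 lies outside it.

What is new in the product? O6 now links C9 to C7 and bears a positive formal charge. C7 bears a negative formal charge and has two neighbours, O6 and N3. The two charges leave the molecule neutral overall.

Electronic energies in the gas phase, barriers from the minimum at the reactant end of the path; both levels on geometries from B3LYP-D3(BJ)/def2-SVP. Between M06-2X/def2-TZVP and ωB97M-V/def2-TZVP this step's barrier moves by +2.6 kcal/mol: from 83.9 kcal/mol to 86.5 kcal/mol. For that change the class's median is -0.8 kcal/mol over 46 steps computed alike; eight of ten lie between -3.0 kcal/mol and +0.3 kcal/mol; this step lies over the upper end of that span. The class moves by -0.8 kcal/mol in the median, by less than its allowance; on a single step the median may help or not; what carries over to a next step computed alike is the barrier at M06-2X/def2-TZVP plus the class's median, with an allowance of 2.2 kcal/mol, as an estimate of the barrier at ωB97M-V/def2-TZVP: of the steps counted, eight of ten or more bear that out. If nothing is added, this step's barrier at M06-2X/def2-TZVP is 2.6 kcal/mol off the one at ωB97M-V/def2-TZVP; the sum with the median, 83.1 kcal/mol, is 3.4 kcal/mol off, outside the allowance; here the barrier at M06-2X/def2-TZVP taken as it is lies nearer than the sum. This step is itself among the 46 steps counted.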